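Two bonds are at stake on our board, `c1(ccc(Cn2c3c(c(cc(n3)C)C)nc2CC)cc1)[C@@H](c1ccccc1)[C@H](C(F)(F)F)[C:9](=O)[O-:8].[CH3:3][Cl:4]>>FC(F)([C@@H]([C@H](c1ccccc1)c1ccc(Cn2c3c(nc2CC)c(cc(n3)C)C)cc1)[C:9]([O:8][CH3:3])=O)F.[Cl-:4]`: O8-C3 forms and C3-Cl4 breaks. The step is a displacement of halide from an alkyl halide by a carboxylate. Let us read the two sides. In the substrate, O8 sits on C9 and is drawn with the formal negative charge. C3 is the methyl carbon of the chloromethane, bonded to Cl4. In the product, O8 is bonded to C9 and to C3, and Cl4 stands alone as chloride. No other bond in the large substrate is drawn as changing.

Between these two sides lies one saddle point. How high is it? And when we say "the barrier", which energy do we mean, and counted from what? We fix one convention to begin with: gas-phase electronic energy is meant, counted from the separated molecules, unless noted. The energies and structures were produced by OrbMol v2 (a neural network potential).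

On that convention, the calculation assigns this step a 3.6 kcal/mol barrier, in electronic energy, above the isolated molecules. Now we leave the bare electronic energy and turn to free energy. The treatment of low modes after Grimme gives each vibration an entropy between that of a harmonic oscillator and that of a free rotor, the softer vibrations lying closer to the rotor, while zero-point energy and enthalpy stay harmonic. Free energy (1 atm, 298 K, low modes after Grimme) in place of electronic energy raises the barrier from the separate molecules by 12.4 kcal/mol. The same saddle point now stands at a 16.0 kcal/mol barrier, in free energy, above the separated molecules. The barrier rests on one starting conformer.

What happens if we count from the pair that the substrate and the chloromethane form, and set the separate molecules aside? Returning to electronic energy, we find a 14.7 kcal/mol barrier, in electronic energy, above the partners' complex. Counting from the partners' complex instead of the separated molecules adds 11.1 kcal/mol to the electronic barrier. In free energy, the computed figure for this count is a 15.8 kcal/mol barrier, in free energy, above the complex of the two partners. The potential was trained to match ωB97M-V with def2-TZVPD.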